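The bonds to be made and broken are read off `[cH:10]1[cH:11][n:2][n:8][cH:9][n:3]1.COC(=O)[CH:6]=[CH2:7]>>COC(=O)[C@H:6]1[C@H:11]2[CH:10]=[N:3][C@H:9]([N:8]=[N:2]2)[CH2:7]1`: C11-C6 and C9-C7 are new, and no link between two atoms is lost. The step drawn here, read from left to right, is a Diels-Alder reaction of an azine with an alkene. The azine is a six-membered ring of three carbon and three nitrogen atoms. Its atoms run C10, C11, N2, N8, C9, N3, with one hydrogen on each carbon and no other substituent. N2 and N8 are neighbours, and C9 stands between N8 and N3. The alkene is methyl acrylate: C6 carries one hydrogen and the methyl ester group, and C7 is a methylene end. The product is one bicyclic molecule with C9 and C11 as bridgeheads, each bearing one hydrogen. Three bridges of two atoms link them: N2 with N8, N3 with C10, and C7 with C6. Within the former ring, N2-N8 and C10-N3 rise to double bonds, while C11-N2, N8-C9, C10-C11 and C9-N3 drop to single bonds. C6-C7 drops to a single bond. Each of C6, C9 and C11 has four different neighbours in the product. All energies are electronic energies in the gas phase; the geometries come from B3LYP-D3(BJ)/def2-SVP and stay the same at both levels; a reaction energy is the difference between the separate, relaxed molecules of the two sides. At B3LYP/def2-SVP this step's reaction energy is -6.9 kcal/mol; at B3LYP-D3(BJ)/def2-SVP it is -15.1 kcal/mol: a shift of -8.2 kcal/mol. Within the class, over 586 counted steps, the same change of level shifts the reaction energy by -10.4 kcal/mol in the median, by -12.3 kcal/mol to -8.6 kcal/mol in eight of ten; this step, one of those counted, lies over that span. Given a further step of the class, take 10.4 kcal/mol off its reaction energy at B3LYP/def2-SVP to estimate the one at B3LYP-D3(BJ)/def2-SVP, usually to within 1.9 kcal/mol (how far that span reaches from its median); what the margin covers is the shift's spread among the counted steps, not the error of either level. Applied to this step, the rule turns -6.9 kcal/mol into -17.3 kcal/mol (less 10.4 kcal/mol), where B3LYP-D3(BJ)/def2-SVP gives -15.1 kcal/mol; the two values lie 2.2 kcal/mol apart, outside the margin.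

How often such an estimate holds was counted on some computed cases of the class; for further cases it may hold less often.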